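`c1(C#Cc2cc(C#CCO)c[n:2]c2)nc(sc1)C.Fc1ccc([CH2:8][Br:9])cc1`

We have two bonds on the board, N2-C8, which forms, and C8-Br9, which breaks, in `c1(C#Cc2cc(C#CCO)c[n:2]c2)nc(sc1)C.Fc1ccc([CH2:8][Br:9])cc1>>C(CO)#Cc1c[n+:2]([CH2:8]c2ccc(F)cc2)cc(C#Cc2nc(C)sc2)c1.[Br-:9]`. On the left N2 is a neutral ring atom of the substrate, and C8 carries Br9 and the fluorophenyl ring. On the right N2 has a formal positive charge and is bonded to C8, and Br9 stands alone as bromide. The two triple bonds are drawn unchanged on both sides.

In kind, the step is a substitution of halide by a pyridine-type nitrogen.

Let us ask what we mean when we talk about the height of this step. How high is the saddle point between these two pictures? When one of us quotes a barrier for it, which kind of energy is that, and where does the count begin?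

For a common convention on this board, barriers count from the separate molecules, as gas-phase electronic energy, unless noted. The energies and geometries are those of the neural network potential OrbMol v2.

We take the bare electronic energy as our opening entry, and this step shows a 26.0 kcal/mol barrier above the isolated molecules, in electronic energy. The path started from one initial conformer.

Now we go on to free energy, and we should say how the soft vibrations are handled there. Each vibration's entropy is placed between that of a harmonic oscillator and that of a free rotor, the softer the vibration the closer to the rotor, while zero-point energy and enthalpy stay harmonic. In free energy (1 atm, 298 K, Grimme's treatment of low modes), the barrier counted from the separate molecules is 14.3 kcal/mol above its value in electronic energy. Our free-energy figure for the step is a 40.3 kcal/mol barrier above the separate molecules, in free energy.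

Where, then, do we put the zero? Two partners offer us two choices: the molecules apart, or the two lying together at the minimum on the reactant side. With the second choice, this step carries a 32.6 kcal/mol barrier above the two partners' complex, in electronic energy. Counting from the complex of the two partners instead of the isolated molecules adds 6.6 kcal/mol to the electronic barrier. On the free-energy side, the same choice gives a 33.7 kcal/mol barrier above the complex of both partners, in free energy. The potential stands in for ωB97M-V with def2-TZVPD.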